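As drawn in `COCc1ccc([C:1]#[N+:6][S-:2])cc1.Br[C:7]#[CH:4]>>COCc1ccc(-[c:1]2[n:6][s:2][c:7](Br)[cH:4]2)cc1`, a substituted benzene ring sits on C1 of the nitrile sulfide, a bromine atom sits on C7 of the alkyne, and a single hydrogen atom sits on C4. As drawn, from left to right, this step is a 1,3-dipolar cycloaddition of a nitrile sulfide to an alkyne.

The nitrile sulfide `COCc1ccc([C:1]#[N+:6][S-:2])cc1` is built around a chain of three atoms: C1, N6 and S2. C1 is joined to N6 by a triple bond, and N6 is joined to the terminal sulfur atom S2. N6 carries a formal positive charge and S2 a formal negative charge. C1 has the benzene ring as its one substituent, and that ring bears a methoxymethyl group at the position para to C1. The alkyne `[CH:4]#[C:7]Br` is bromoacetylene, two carbon atoms, C4 and C7, joined by a triple bond. The two ends of the chain are a carbon atom and a sulfur atom, and the two ends of the alkyne are a hydrogen-bearing carbon atom and a bromine-bearing carbon atom. Two bonds form, each between an end of the chain and an end of the alkyne: C1-C4 joins the aryl-bearing carbon atom to the hydrogen-bearing carbon atom, and S2-C7 joins the sulfur atom to the bromine-bearing carbon atom. C1-N6 and C4-C7, each drawn triple in its reactant, are ring bonds in the product. The product `COCc1ccc(-[c:1]2[cH:4][c:7](Br)[s:2][n:6]2)cc1` holds a new five-membered ring of C1, N6, S2, C7 and C4 and carries no formal charges: C1 bears the aryl group, C4 its hydrogen atom, and C7 the bromine atom and S2.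

On geometries from B3LYP-D3(BJ)/def2-SVP throughout: electronic energies in the gas phase, with barriers from the separated molecules. -1.8 kcal/mol: by so much this step's barrier moves from M06-2X/def2-TZVP, 13.8 kcal/mol, to ωB97M-V/def2-TZVP, 12.0 kcal/mol. Among the 322 steps of its class computed alike the median move is -1.8 kcal/mol; between -2.5 kcal/mol and -1.2 kcal/mol lie eight of ten: this step lies inside that span. In eight of ten or more of these steps the class's median, added to the barrier at M06-2X/def2-TZVP, gave the barrier at ωB97M-V/def2-TZVP to within 0.7 kcal/mol: on a next step of the class computed alike allow for that much. For this step too the sum came within the allowance: 12.0 kcal/mol, 0.0 kcal/mol from its barrier at ωB97M-V/def2-TZVP; without the median added the miss is 1.8 kcal/mol; this step is one of the 322 steps counted.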